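Let us begin with what the drawings give us. Here is the cyclopentyl member, `C[C:4](=O)[O:5]/[CH:2]=[C:6](\[C:3](C)=[O:7])C1CCCC1`, and here is the isobutyl member, `C[C:4](=O)[O:5]/[CH:2]=[C:6](/CC(C)C)[C:3](C)=[O:7]`. In each, C6 is bonded to three partners: C2, C3 and the group that varies. C2 bears O5, and O5 bears the acetyl carbon C4. C3 bears a methyl group and the carbonyl oxygen O7.

Written with labels for the cyclopentyl member, the step is `C[C:4](=O)[O:5]/[CH:2]=[C:6](/C1CCCC1)[C:3](C)=[O:7]>>C[C:4](=O)[O:7]/[C:3](C)=[C:6](/C1CCCC1)[CH:2]=[O:5]`. Reading across the arrow, C4 passes from O5 to O7. O7-C4 forms and O5-C4 breaks in the same step. C3-C6 rises to a double bond, C6-C2 drops to a single bond, C2-O5 rises to a double bond and O7-C3 drops to a single bond.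

The varied group therefore sits on a reacting atom, C6, which keeps its three partners. O5 and O7 stand two bonds from C6, and C4 stands three bonds from it. The change itself is easy to state. The cyclopentyl ring joins C6 through a ring carbon, and the isobutyl group joins C6 through a methylene carbon, with its branch one atom out.

What does this change do to the barrier? Does it reach the bonds at C4? Where does each step end?

We need a convention for the energies: energies are given in electronic energy at ωB97M-V/def2-TZVP//B3LYP-D3(BJ)/def2-SVP in the gas phase, unless something else is named, and a barrier is counted from the reactant at its lowest located minimum. Between our two molecules, going from the isobutyl member to the cyclopentyl member raises the barrier in electronic energy above the reactant at its lowest located minimum at ωB97M-V/def2-TZVP//B3LYP-D3(BJ)/def2-SVP in the gas phase by 1.5 kcal/mol, from 18.6 kcal/mol to 20.1 kcal/mol.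

Now we look at each member's transition state. The charges are IAO charges and the bond orders are of Wiberg's kind, in the IAO basis, at B3LYP-D3(BJ)/def2-SVP. The group on C6 leaves us with the two bonds at C4 to examine, O7-C4 and then O5-C4. How far has each one come, and what charges do O7, O5 and C4 carry at the saddle point? The two members are about the same in the share of its change in bond order that O7-C4 has made, the share of its change in bond order that O5-C4 has made, the charge on O7, the charge on O5 and the charge on C4, all at the transition state. As for its position along the path, the transition state is central in both members.

Next we turn to the far side of the arrow, where the acetyl group rests on O7. The reaction energy in electronic energy between the separate, relaxed molecules of the two sides at ωB97M-V/def2-TZVP//B3LYP-D3(BJ)/def2-SVP in the gas phase for the isobutyl member, 3.5 kcal/mol, is lower than that for the cyclopentyl member, 4.9 kcal/mol.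

Back at the barriers, the barrier in electronic energy above the reactant at its lowest located minimum at B3LYP-D3(BJ)/def2-SVP in the gas phase for the isobutyl member, 16.6 kcal/mol, is lower than that for the cyclopentyl member, 18.6 kcal/mol.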